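`C[B:9](C)[C@H:3]1[CH:1]=[CH:2][CH:4]=[C:7]1c1ccc(C#N)cc1`

A dimethylboryl group and one hydrogen sit on C3, the single saturated carbon of the five-membered ring, and a para-cyanophenyl group sits on the neighbouring C7 in `C[B:9](C)[C@H:3]1[CH:1]=[CH:2][CH:4]=[C:7]1c1ccc(C#N)cc1>>C[B:9](C)[C@@H:1]1[CH:3]=[C:7](c2ccc(C#N)cc2)[CH:4]=[CH:2]1`. As drawn, from left to right, this step is a [1,5]-sigmatropic shift of a boryl group around a cyclopentadiene ring. In the reactant the ring runs from C3 through C1, C2, C4 and C7 and back to C3. Double bonds join C1 to C2 and C4 to C7, and a single bond joins C2 to C4. The two ring neighbours of C3 differ as drawn: C7 carries the aryl group and no hydrogen, whereas C1 carries one hydrogen. C2 and C4 also carry one hydrogen each. The boron atom B9 is three-coordinate, bonded to two methyl carbons and to C3, and no atom bears a formal charge. On the benzene ring the cyano group stands para to the bond that leads to C7, and none of its bonds changes in this step. Boron passes from C3 to C1: B9-C3 breaks and B9-C1 forms, while both methyl groups stay on boron. C1 and C3 are directly bonded, and that ring bond is drawn single on both sides of the reaction. Within the ring, C1-C2 drops to a single bond and C4-C7 drops to a single bond, while C2-C4 rises to a double bond and C3-C7 rises to a double bond. In the product `C[B:9](C)[C@H:1]1[CH:2]=[CH:4][C:7](c2ccc(C#N)cc2)=[CH:3]1`, C1 is the saturated ring carbon and bears boron and its hydrogen, C3 keeps one hydrogen and stands between C1 and C7, and the aryl group remains on C7. Geometries from B3LYP-D3(BJ)/def2-SVP; on them electronic energies in the gas phase, barriers from the reactant at its lowest located minimum. Between M06-2X/def2-TZVP and ωB97M-V/def2-TZVP this step's barrier moves by +0.6 kcal/mol: from 3.5 kcal/mol to 4.1 kcal/mol. In its class, 44 steps computed alike, the same change comes to +0.6 kcal/mol in the median and to between 0.0 kcal/mol and +0.9 kcal/mol in eight of ten: this step lies inside that span. The barrier at M06-2X/def2-TZVP with the class's median added came within 0.6 kcal/mol of the barrier at ωB97M-V/def2-TZVP in eight of ten or more of these steps: allow for as much on a next step of the class. On this step itself 3.5 kcal/mol with the median added gives 4.1 kcal/mol, 0.0 kcal/mol from the 4.1 kcal/mol at ωB97M-V/def2-TZVP: within that allowance; without the median added the miss is 0.6 kcal/mol; this step is one of the 44 steps counted.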